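Which groups sit on or next to the reacting atoms in `C=CC[N+:3](=[CH2:7])[O-:8].NC(=O)[CH:4]=[CH2:6]>>C=CC[N:3]1[CH2:7][C@H:4](C(N)=O)[CH2:6][O:8]1`?

As drawn, from left to right, this step is a 1,3-dipolar cycloaddition of a nitrone to an alkene.

What stands on the left? The nitrone `C=CC[N+:3](=[CH2:7])[O-:8]` has a formal positive charge on N3 and a formal negative charge on O8. N3 also bears an allyl group, and C7 is a methylene end, double-bonded to N3. The alkene `NC(=O)[CH:4]=[CH2:6]` has a carbamoyl group on C4, and C6 is its methylene end, with two hydrogens and no further group.

Which bonds are new, and which are gone? Two bonds form: C7-C4 joins the carbon end of the nitrone to the carbamoyl-bearing carbon, and O8-C6 joins the oxygen to the methylene end of the alkene. No bond breaks as drawn. C7-N3 drops to a single bond, and C4-C6 drops to a single bond.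

What stands on the right? The product `C=CC[N:3]1[CH2:7][C@H:4](C(N)=O)[CH2:6][O:8]1` is one molecule, with a saturated ring of five atoms running N3, C7, C4, C6, O8 and back to N3. N3 and O8 carry no formal charge there. C4, which bears the carbamoyl group, is drawn as a stereocentre of one configuration.

Reaction energies are differences between the separate, relaxed molecules of the two sides; one set of geometries, optimised at B3LYP-D3(BJ)/def2-SVP, serves both levels; the energies are electronic, in the gas phase.

From B3LYP-D3(BJ)/def2-SVP to ωB97M-V/def2-TZVP this step's reaction energy goes from -33.2 kcal/mol to -35.8 kcal/mol; the shift is -2.6 kcal/mol.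

Among the 482 steps counted for this class, the same change of level shifts the reaction energy by -3.8 kcal/mol in the median, by -6.0 kcal/mol to -2.4 kcal/mol in eight of ten; this step, one of those counted, lies inside that span.

As to a further step of the class, its reaction energy at B3LYP-D3(BJ)/def2-SVP less 3.8 kcal/mol stands for the one at ωB97M-V/def2-TZVP, with a margin of 2.2 kcal/mol (how far that span reaches from its median); such a margin covers the move from one level to the other and says nothing of the error left at the second.

For this step the rule yields -33.2 kcal/mol less 3.8 kcal/mol, that is -37.0 kcal/mol; the value computed at ωB97M-V/def2-TZVP is -35.8 kcal/mol; the two values lie 1.2 kcal/mol apart, inside the margin.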